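Start with what sits on the reacting atoms. The diene `Cl/[CH:5]=[CH:4]\[CH:1]=[CH2:3]` has four carbons in a row, with a chlorine on the end carbon C5 and two hydrogens on the other end, C3. The ring partner `O=C1C=C(Cl)C(=O)[CH:7]=[CH:9]1` is a six-membered ring with two carbonyl groups; its carbons C7 and C9 each bear one hydrogen and each stand next to a carbonyl carbon, and the ring's chlorine is on the other double bond. Going to `O=C1C=C(Cl)C(=O)[C@H:7]2[CH2:3][CH:1]=[CH:4][C@H:5](Cl)[C@@H:9]12`, C3-C7 forms and C5-C9 forms. C1-C4 rises to a double bond, and C1-C3, C4-C5 and C7-C9 drop to single bonds. The reacting atoms form a ring of six atoms at the saddle point, in the endo shape.

The forecaster reasoned that the two carbonyl groups and the far chlorine would pull electron density out of the reacting double bond, so that the diene should feed into it easily. It reasoned that the chlorine on C5 would get in the way of a hydrogen on C3 once the diene curls up to react, and that this cost should carry into the saddle point. The forecaster thought that the same chlorine would also weaken the diene as a giver of electrons, so the climb was expected to exceed that of a plain diene. For the energy released, the forecaster argued that two pi bonds would be traded for two sigma bonds. It expected the gain to be trimmed by lost conjugation in the ring and by the chlorine next to the ring fusion.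

A convention comes before any energy: energies are given in electronic energy at ωB97M-V/def2-TZVP//B3LYP-D3(BJ)/def2-SVP in the gas phase, unless something else is named, and a barrier is counted from the separated molecules. For this saddle point the calculation finds a barrier in electronic energy above the separated molecules at ωB97M-V/def2-TZVP//B3LYP-D3(BJ)/def2-SVP in the gas phase that comes to 18.4 kcal/mol. On the climb, the blind forecast of 17.0 kcal/mol for the barrier in electronic energy above the separated molecules at ωB97M-V/def2-TZVP//B3LYP-D3(BJ)/def2-SVP in the gas phase lies 1.4 kcal/mol under the calculated value and counts as a hit. The blind forecast of -32.0 kcal/mol for the reaction energy in electronic energy between the separate, relaxed molecules of the two sides at ωB97M-V/def2-TZVP//B3LYP-D3(BJ)/def2-SVP in the gas phase lies 13.2 kcal/mol over the calculated value.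

That figure is one of several for the same saddle point. With vibrations counted at rest, going from electronic energy to electronic energy with zero-point energy at B3LYP-D3(BJ)/def2-SVP in the gas phase raises the barrier, counted from the separated molecules, by 1.6 kcal/mol. One kind further, going from electronic energy to enthalpy at B3LYP-D3(BJ)/def2-SVP in the gas phase moves the barrier, counted from the separated molecules, by 0.9 kcal/mol, which counts as about the same. The next kind of energy brings a barrier in free energy (harmonic, 1 atm) above the separated molecules at ωB97M-V/def2-TZVP//B3LYP-D3(BJ)/def2-SVP in the gas phase that comes to 34.0 kcal/mol. Treating the soft vibrations differently gives a barrier in free energy (low modes after Grimme, 1 atm) above the separated molecules at ωB97M-V/def2-TZVP//B3LYP-D3(BJ)/def2-SVP in the gas phase that comes to 34.6 kcal/mol. The standard state of a free energy for dissolved species is a fixed reference concentration of each species, taken in place of a reference gas pressure. On that footing the computed value is a barrier in free energy (harmonic, 1 M) above the separated molecules at ωB97M-V/def2-TZVP//B3LYP-D3(BJ)/def2-SVP in the gas phase that comes to 32.1 kcal/mol.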